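The reactant `C[Si](C)(C)O/[CH:7]=[CH:1]/[CH:5]=[CH:8]\[CH:2]=[CH2:6]` is an open chain of six carbon atoms that carries three double bonds as drawn. One end, C7, bears a trimethylsilyloxy group through its oxygen atom and is joined to C1. The other end, C6, is an unsubstituted methylene carbon joined to C2. Between the two ends run C1, C5, C8 and C2, each with one hydrogen atom, and the double bond in the middle of the chain is the one drawn cis. The product `C[Si](C)(C)O[C@H:7]1[CH2:6][CH:2]=[CH:8][CH:5]=[CH:1]1` has a six-membered ring of carbon atoms in which C7 still holds the silyloxy group and is now a stereocentre with four single bonds.

Comparing the two drawings gives the bond changes. C6-C7 forms and closes the ring. C6-C2 drops to a single bond, C8-C5 drops to a single bond, and C1-C7 drops to a single bond. C2-C8 rises to a double bond, and C5-C1 rises to a double bond. One bond forms and none breaks; the three double bonds of the chain become two double bonds in the ring, and all six changes belong to the same step.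

The saddle point of this ring closure and the minima on both sides of it were optimised at B3LYP-D3(BJ)/def2-SVP in the gas phase. Every other level enters as a single point on those structures. How high is the barrier at the level of the optimisation, and what do the other levels give for it? What part does the dispersion term take in it? An energy needs its convention stated beforehand: barriers are counted from the reactant at its lowest located minimum; unless something else is named they are given in electronic energy, in the gas phase, at B3LYP-D3(BJ)/def2-SVP.

For the ring closure, with the saddle point and the minima on both sides kept as optimised at B3LYP-D3(BJ)/def2-SVP, the barrier in electronic energy above the reactant at its lowest located minimum in the gas phase comes to 25.0 kcal/mol at B3LYP-D3(BJ)/def2-SVP, 30.5 kcal/mol at B3LYP/def2-SVP, 26.1 kcal/mol at B3LYP-D3(BJ)/def2-TZVP, 27.2 kcal/mol at M06-2X/def2-TZVP and 27.0 kcal/mol at ωB97M-V/def2-TZVP.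

The reaction energies come next. The level of the optimisation yields a reaction energy of -12.2 kcal/mol in electronic energy between the separate, relaxed molecules of the two sides at B3LYP-D3(BJ)/def2-SVP in the gas phase. With the dispersion term left out, the result is a reaction energy of -6.4 kcal/mol in electronic energy between the separate, relaxed molecules of the two sides at B3LYP/def2-SVP//B3LYP-D3(BJ)/def2-SVP in the gas phase. The next level in the series has a reaction energy of -9.2 kcal/mol in electronic energy between the separate, relaxed molecules of the two sides at B3LYP-D3(BJ)/def2-TZVP//B3LYP-D3(BJ)/def2-SVP in the gas phase. Then comes a reaction energy of -12.9 kcal/mol in electronic energy between the separate, relaxed molecules of the two sides at M06-2X/def2-TZVP//B3LYP-D3(BJ)/def2-SVP in the gas phase. The series ends with a reaction energy of -15.4 kcal/mol in electronic energy between the separate, relaxed molecules of the two sides at ωB97M-V/def2-TZVP//B3LYP-D3(BJ)/def2-SVP in the gas phase.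

The shifts of the barrier against the level of the optimisation are taken in the same order. As for the dispersion term, at B3LYP-D3(BJ)/def2-SVP, in electronic energy, the D3(BJ) dispersion term lowers the barrier, counted from the reactant at its lowest located minimum, by 5.6 kcal/mol. In electronic energy in the gas phase, the change from B3LYP-D3(BJ)/def2-SVP to B3LYP-D3(BJ)/def2-TZVP//B3LYP-D3(BJ)/def2-SVP raises the barrier, counted from the reactant at its lowest located minimum, by 1.1 kcal/mol. In electronic energy in the gas phase, the change from B3LYP-D3(BJ)/def2-SVP to M06-2X/def2-TZVP//B3LYP-D3(BJ)/def2-SVP raises the barrier, counted from the reactant at its lowest located minimum, by 2.3 kcal/mol. In electronic energy in the gas phase, the change from B3LYP-D3(BJ)/def2-SVP to ωB97M-V/def2-TZVP//B3LYP-D3(BJ)/def2-SVP raises the barrier, counted from the reactant at its lowest located minimum, by 2.0 kcal/mol.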